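Look at `O=CC[C@@H:3]1[O:7][CH2:5]1>>O=CC[CH2:3][O+:7]=[CH-:5]` and ask which bonds have to be made and broken: C3-H5 has to be made, while C5-H5 and C3-C5 have to be broken. The bonds that change in this step: a carbon-hydrogen bond forms, a carbon-carbon bond breaks, a carbon-hydrogen bond breaks and a carbon-oxygen single bond becomes a double bond; the members of its class, steps that start from one molecule, drawn from two public data sets and recomputed here, share this pattern. For the class it counts which bonds change and which of them share an atom, nothing else in the molecule; no member has more than 10 non-hydrogen atoms.

What do you have in the reactant, `O=CC[C@H:3]1[CH2:5][O:7]1`? An epoxide, its three-membered ring made of C3, C5 and O7, with an aldehyde group at the end of a short side chain. That chain reaches the ring through one methylene group, which stands on C3. C3 also carries one hydrogen and is a stereocentre as drawn. C5 is the methylene end of the ring, and H5 is one of its two hydrogens. Which atom receives H5? C3, the other ring carbon, the very atom that C5 is bonded to through C3-C5. C5-O7 rises to a double bond in the same step. At the saddle point, three of the four named atoms form a ring and the other labelled atom lies outside it. And what is new in the product, `[CH-:5]=[O+:7][CH2:3]CC=O`? It is an open chain: C3 is now a methylene group bearing the former H5, C5 bears one hydrogen, and the new double bond has a formal positive charge on O7 and a formal negative charge on C5.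

Both barriers count from the minimum at the reactant end of the path, at B3LYP-D3(BJ)/def2-SVP in the gas phase, with geometries and harmonic frequencies of that level; in this class one molecule passes through the saddle point. A barrier with zero-point energy is the electronic barrier plus the change in the energy that vibrations retain at absolute zero. This step's barrier: 80.0 kcal/mol in electronic energy, 76.7 kcal/mol with zero-point energy; the correction is -3.3 kcal/mol. In the 199 steps counted for this class the median correction is -4.3 kcal/mol, four in five from -5.3 kcal/mol to -3.2 kcal/mol; this step's correction lies inside that range. On a further step of the class take 4.3 kcal/mol off the electronic barrier and keep a margin of 1.1 kcal/mol: that held in at least four of five counted steps. Tried on this step: 80.0 kcal/mol with 4.3 kcal/mol taken off comes to 75.7 kcal/mol; the calculation gives 76.7 kcal/mol: 1.0 kcal/mol off, inside the margin.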